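The forecaster thought first of the sulfur-nitrogen link as a polarised ylide-type linkage that should leave partial negative charge on the nitrogen. The step in question is `C[S@@:9]([CH2:7][C:6](Cl)=[CH2:3])=[N:2]C(=O)C(F)(F)F>>C[S:9][N:2](C(=O)C(F)(F)F)[CH2:3][C:6](Cl)=[CH2:7]`.

The step drawn here, read from left to right, is a [2,3] rearrangement of an allyl sulfilimine to an N-allyl sulfenamide.

What does the drawing show? On the left, S9 carries a methyl group, a double bond to N2 and the chain that begins at C7. N2 carries the trifluoroacetyl group. C6 bears the chlorine and a double bond to the methylene end C3. On the right, S9 keeps its methyl group and stays bonded to N2, and the chain now hangs from nitrogen through C3. C3-N2 forms and C7-S9 breaks. C3-C6 drops to a single bond and C6-C7 rises to a double bond.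

What barrier would somebody expect from these structures alone? The forecaster pictured N2 attacking C3. The forecaster reasoned that the trifluoroacetyl group would draw the nitrogen lone pair into its carbonyl. That should make N2 a weaker nucleophile and raise the barrier. The forecaster thought that the chlorine on C6 would make C3 slightly more receptive to attack, and that this would partly offset the deactivation at nitrogen. From these two influences the forecaster inferred a single figure for the barrier.

What look would the transition state be expected to have? The forecaster argued that a weak ylide bond and an allylic carbon-sulfur bond would be traded for a robust carbon-nitrogen bond and a sulfur-nitrogen single bond. That trade should release energy. The forecaster reasoned that such a step, run through a compact cyclic array, should have an early transition state. It expected C7-S9 to be stretched only modestly and C3-N2 to be still long, and it guessed one distance for each.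

How high is the barrier, then? The energies need a frame: here the level is ωB97M-V/def2-TZVP//B3LYP-D3(BJ)/def2-SVP in the gas phase, energies are told in enthalpy and a barrier is measured from the minimum at the reactant end of the path, save where something else is named. For this rearrangement the calculation gives a 22.3 kcal/mol barrier at ωB97M-V/def2-TZVP//B3LYP-D3(BJ)/def2-SVP in the gas phase, in enthalpy, above the minimum at the reactant end of the path. The blind forecast of 21.0 kcal/mol for the barrier in enthalpy above the minimum at the reactant end of the path at ωB97M-V/def2-TZVP//B3LYP-D3(BJ)/def2-SVP in the gas phase was 1.3 kcal/mol too low, which counts as a hit. The step as a whole comes with a -14.8 kcal/mol reaction energy at ωB97M-V/def2-TZVP//B3LYP-D3(BJ)/def2-SVP in the gas phase, in enthalpy, between the minima at the two ends of the path.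

How long is the breaking bond at the saddle point? The reactant has C7-S9 at 1.84 Å at the reactant end of the path, and the optimised saddle point has C7-S9 at 2.37 Å at the transition state. The forecast of 2.35 Å for C7-S9 was 0.02 Å too short, which counts as a hit.

And the forming bond? The product has C3-N2 at 1.47 Å at the product end of the path, and the saddle point has C3-N2 at 2.27 Å at the transition state. The forecast of 2.15 Å for C3-N2 was 0.12 Å too short, which counts as a hit.

Where does the charge sit on the way to the saddle point? By bond order is meant the Wiberg bond order in the IAO basis, by charge the IAO charge, at B3LYP-D3(BJ)/def2-SVP. The sulfur end of the array carries 0.88 e on S9 at the reactant end of the path and 0.59 e on S9 at the transition state. The nitrogen carries -0.67 e on N2 at the reactant end of the path and -0.54 e on N2 at the transition state. The carbon under attack carries -0.27 e on C3 at the reactant end of the path and -0.20 e on C3 at the transition state. The carbon that leaves sulfur carries -0.34 e on C7 at the reactant end of the path and -0.26 e on C7 at the transition state.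

How far have the bonds come at the saddle point? The two bonds drawn as forming and breaking show C3-N2 with a bond order of 0.28 and C7-S9 with a bond order of 0.44. Within the chain the calculation has C6-C7 with a bond order of 1.38 and C3-C6 with a bond order of 1.51. C3-N2 stands at 27% of its change in bond order, and C7-S9 stands at 52% of its change in bond order.

Which bond moves ahead of the other, and does the path break into parts? Along the path C7-S9 changes before C3-N2. At the transition state, C7-S9 is further along than C3-N2. The path has a single stage, with a synchronicity of 0.69 at the transition state.

What, finally, is the position of the saddle point on the path? On average the two forming and breaking bonds stand at 40% of their change in bond order at the transition state. The blind forecast that the transition state would be early holds: the saddle point is early.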